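Two bonds have to be made and one broken in `CO[C:2]#[CH:7].C[S:3][OH:1]>>CO[C:2](=[CH2:7])[S@@:3](C)=[O:1]`: C7-H1 forms at the unsubstituted end of the triple bond, C2-S3 forms at its other end, and O1-H1 breaks on the sulfur partner. The alkyne is methoxyethyne, in which C2 carries the methoxy group through its oxygen and C7 carries one hydrogen of its own. The second molecule is methanesulfenic acid, whose sulfur S3 bears a methyl group and the hydroxyl oxygen O1, and H1 is the hydrogen of that hydroxyl group. In the product, C7 is a methylene carbon that now bears the former H1, the link between C7 and C2 is drawn as a double bond, C2 now bears S3 beside its methoxy group, and S3 is drawn with a double bond to O1.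

The numbers of 38 reactions of our own computing, each, as drawn, a syn addition of a sulfenic acid to an alkyne over five centres, giving the vinyl sulfoxide, stand together on a card (a summary in numbers, counted over reactions of one class) of this reaction's class; without exception they pair ethyne or a terminal alkyne with methanesulfenic acid or another sulfenic acid; their size: 5 to 9 non-hydrogen atoms in all. From one of the card's reactions to the next the group on the triple bond and the group on the sulfur of a sulfenic acid change. At ωB97M-V/def2-TZVP//B3LYP-D3(BJ)/def2-SVP in the gas phase, all energies are electronic; a barrier counts from the separated molecules. With 13.2 kcal/mol as their median, eight of ten of the card's barriers fall between 8.6 kcal/mol and 15.7 kcal/mol. On its own members, one left out at a time, the card's estimate errs by 1.9 kcal/mol on the mean and stays within two kcal/mol for 61% of them. The card's estimate for this reaction, made without it, comes to 13.2 kcal/mol. Computed for this reaction itself, the barrier is 8.4 kcal/mol. This barrier lies under the lower end of the span in which eight of ten of the card's barriers lie. At 4.8 kcal/mol too high, the estimate's miss is larger than the card's mean error of 1.9 kcal/mol. At the saddle point, C7-H1 measures 1.43 Å to 1.59 Å in eight of ten of the card's reactions, 1.45 Å by the card's estimate and 1.47 Å in the calculation; C2-S3 measures 2.32 Å to 2.42 Å in eight of ten of the card's reactions, 2.38 Å by the card's estimate and 2.40 Å in the calculation; O1-H1 measures 1.08 Å to 1.17 Å in eight of ten of the card's reactions, 1.16 Å by the card's estimate and 1.14 Å in the calculation.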